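The bonds to make and break carry their atom labels in the reaction as drawn: `C[C:3](=O)[CH2:8][C@:6]1(O)N[O:5]1>>C[C:3](=O)[O:5]N[C:6](O)=[CH2:8]`. The steps of one class all share one pattern of changing bonds between the same elements; in this step a carbon-oxygen bond forms, a carbon-carbon bond breaks, a carbon-oxygen bond breaks and a carbon-carbon single bond becomes a double bond; the members are steps that start from one molecule, taken from two public data sets and computed anew. In the steps of one class the same bonds change and the same ones share an atom; the members have at most 10 non-hydrogen atoms.

The reactant `C[C:3](=O)[CH2:8][C@:6]1(O)N[O:5]1` has two carbons bonded to the methylene carbon C8: C3 and C6. C3 is the carbonyl carbon of a ketone and also bears a methyl group. C6 belongs to a three-membered ring with a nitrogen and O5, and the nitrogen bears one hydrogen. C6 also carries a hydroxyl group and is the one stereocentre drawn in the molecule. C3-O5 is the bond to be made, between the ketone carbon and the ring oxygen. C8-C3 breaks, which takes the methylene carbon off the carbonyl group. C6-O5 breaks, and the three-membered ring opens. C6-C8 rises to a double bond. At the saddle point the reacting atoms C3, O5, C6 and C8 form a ring of four atoms. The product `[CH2:8]=[C:6](O)N[O:5][C:3](C)=O` is an open chain in which O5 bears an acetyl group built on C3, C8 is a terminal methylene, and C6 is a doubly bonded carbon bearing the hydroxyl group and the nitrogen.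

B3LYP-D3(BJ)/def2-SVP for energies, geometries and harmonic frequencies alike, an ideal gas at 298.15 K and 1 atm; in this class one molecule passes through the saddle point, and barriers count from the minimum at the reactant end of the path. To reach a free energy of activation the electronic barrier is corrected for zero-point energy, for thermal enthalpy and, through minus the temperature times its change, for entropy. This step's barrier goes from 43.9 kcal/mol in electronic energy to 43.7 kcal/mol in free energy: by -0.2 kcal/mol. -2.8 kcal/mol is the median correction over 325 of the class's steps, and -4.6 kcal/mol to -1.5 kcal/mol holds four in five of them; the step told here lies over that range. For a further step of the class: its electronic barrier less 2.8 kcal/mol, margin 1.8 kcal/mol: enough in at least four of five counted steps. On this step the rule predicts 41.1 kcal/mol, the calculation finds 43.7 kcal/mol, 2.6 kcal/mol away, outside the margin.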